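Let us begin with what the forecaster could see, and what not. It saw the two reactants, `C=[C:8](O)[OH:4]` and `N[CH:7]=[O:6]`, the product `C=[C:8](O)[O:6][C@H:7](N)[OH:4]`, and the list of bonds that change. It saw no number from any calculation.

What can you read off the drawings yourself? O4-C7 forms and C8-O6 forms. C8-O4 breaks. C7-O6, drawn double in the reactant, drops to a single bond. The four reacting atoms C8, O4, C7 and O6 make a ring of four atoms at the transition state. The product side is one molecule.

Now the reasoning toward a barrier. The forecaster reasoned that an exchange among four centres would carry an intrinsic penalty, and it thought that the orbitals would be poorly aligned for a cyclic flow of electrons. It expected the cleavage at C8 to be costly, because it judged that carbon to be electron rich (probably a mistake, as the hydroxyl groups make the other alkene carbon the electron-rich one) and only weakly electrophilic. The forecaster argued that the amino group on C7 would make O6 the better nucleophile, but it thought that the same group would make C7 a poorer acceptor for O4. The forecaster assumed that the second hydroxyl group on C8 would support positive character developing there. From all this it expected a high barrier that would stop short of the extreme.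

And the look of the transition state? The forecaster thought the product would lie somewhat above the reactants, so it expected a balanced, central saddle point. The forecaster pictured the forming C8-O6 bond as fairly advanced and the breaking C8-O4 bond as substantially stretched. It expected the breaking bond to be the slightly longer of the two.

Turn now to the calculation, geometry first. At the saddle point the calculation gives O4-C7 at 1.68 Å and C8-O6 at 1.80 Å and C8-O4 at 1.81 Å at the transition state. On the two bonds at C8: C8-O6 at the transition state, 1.80 Å, and C8-O4, 1.81 Å, are about the same.

How far has each bond changed? You need a convention for that: charges are IAO charges and bond orders are Wiberg bond orders in the IAO basis, at B3LYP-D3(BJ)/def2-SVP on the data set's geometries. For the bond that closes the ring at C7, O4-C7 stands at 60% of its change in bond order at the transition state. At C8, C8-O6 stands at 47% of its change in bond order, and C8-O4 stands at 56% of its change in bond order. The calculation also gives C7-O6 with a bond order of 1.16. Over the set, the three forming and breaking bonds have made 55% of their change in bond order on average.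

How high is the saddle point? A convention again: unless something else is named, an energy here is an electronic energy at B3LYP-D3/TZVP in the gas phase, and a barrier is counted from the separate reactants, each as the data set optimised it on its own. The RGD1 data set gives the energies, at B3LYP-D3/TZVP; ours, on the set's geometries, are the bond orders and charges, at B3LYP-D3(BJ)/def2-SVP; the set assigned the saddle point to this reaction with a trained classifier, and it reports no path followed from it at a DFT level. The calculation gives a 61.4 kcal/mol barrier in electronic energy at B3LYP-D3/TZVP in the gas phase (above the separate reactants, each as the data set optimised it on its own). Between the two sides it gives a 0.8 kcal/mol reaction energy in electronic energy at B3LYP-D3/TZVP in the gas phase (between the molecules of the two sides, each as the data set optimised it on its own). For the way back it gives a reverse barrier of 60.6 kcal/mol in electronic energy at B3LYP-D3/TZVP in the gas phase (above the product as the data set optimised it on its own).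

Now go through the verdicts item by item. On the height: the blind forecast of 38.0 kcal/mol for the barrier in electronic energy at B3LYP-D3/TZVP in the gas phase (above the separate reactants, each as the data set optimised it on its own) lies 23.4 kcal/mol under the calculated value. On the bond that forms at C8: the blind forecast of 1.85 Å for C8-O6 at the transition state is 0.05 Å longer than the calculated value and counts as a hit. On the bond that breaks at C8: the forecast of 1.98 Å for C8-O4 is 0.17 Å longer than the calculated value. On the position of the saddle point: the blind forecast that the transition state would be central holds: the transition state is central.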